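Notes to self, structures before anything else. On the amine borane `[BH3-:7][NH2+:8]COC`, N8 carries a methoxymethyl group, two hydrogens and the boron B7; one of those hydrogens is H8. B7 carries three hydrogens, one of them H7, and its fourth bond goes to N8. The carbon next to N8 is the methylene of the methoxymethyl group, the ether oxygen comes right behind that carbon, and a methyl group closes the chain. As drawn, N8 has a formal plus charge and B7 a formal minus charge. The other partner, `[CH2:1]=[O:5]`, is formaldehyde: C1 carries two hydrogens and the double bond to O5, with neither an alkyl group nor an aryl group on C1. The whole reaction as drawn: `COC[NH2+:8][BH3-:7].[CH2:1]=[O:5]>>COC[NH:8][BH2:7].[CH3:1][OH:5]`. The step drawn here, read from left to right, is a transfer of two hydrogens from an amine borane to a carbonyl group.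

Now the bookkeeping, atom by atom. H7 starts on B7 and ends on C1. H8 starts on N8 and ends on O5. H7-C1 forms and H8-O5 forms, so two bonds form. H8-N8 breaks and B7-H7 breaks, so two bonds break. C1-O5 drops to a single bond: the carbonyl group on the left becomes the carbon-oxygen single bond of methanol, `[CH3:1][OH:5]`, with C1 now holding three hydrogens and O5 holding the former H8. B7-N8 is drawn as a single bond on both sides of the arrow, and the formal charges on N8 and B7 are gone on the right. In `[BH2:7][NH:8]COC`, N8 keeps the methoxymethyl group and one hydrogen, and B7 keeps two hydrogens. The bonds within the methoxymethyl group are the same on both sides. So the amine borane gives up one hydrogen from each of its two central atoms, B7 and N8, and the carbonyl group takes one on each of its two atoms, C1 and O5. Hydrogen from boron goes to carbon, and hydrogen from nitrogen goes to oxygen. All of this is one drawn step, with two molecules on the left and two on the right.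

At B3LYP-D3(BJ)/def2-SVP in the gas phase: electronic energies, counted from the complex of the two partners; a bond's progress is the share made of its change in Wiberg bond order between the path's two ends. The step has a barrier of 7.4 kcal/mol and a reaction energy of -21.9 kcal/mol. The saddle point in numbers: H8-O5 1.40 Å (bond order 0.26), H7-C1 1.39 Å (bond order 0.43), H8-N8 1.13 Å (bond order 0.62) and B7-H7 1.37 Å (bond order 0.51). The 97 steps of its class, computed alike, have a median of 38% for how far the four forming and breaking bonds have come at the saddle point, and eight of ten lie between 35% and 41%; here it is 36% on the mean: this step lies at the lower edge of that span, within a point of its end. Up to a reaction energy of -15.3 kcal/mol, their median, these steps make up the more downhill half, with saddle points at a median of 38%; the other half at 39%: within a point of each other: in this class the two halves do not part; this step is of the more downhill half. Three classes, computed alike and ordered by their median reaction energies, each with that median and, behind it, the median of how far the bonds have come at its saddle points: a 1,3-dipolar cycloaddition of an azomethine imine to an alkene, 120 steps: -37.5 kcal/mol, 31%; this step's class, 97 steps: -15.3 kcal/mol, 38%; a loss of carbon monoxide from a furan-2,3-dione to an alpha-oxoketene, 158 steps: +18.8 kcal/mol, 69%. On a next step of this step's class allow for 3 points to either side of the class's median: eight of ten or more of its steps lie within that.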